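`C[C:3](=[O:9])/[CH:5]=[CH:7]\[O:6][CH:2]=O>>C/[C:3]([O:9][CH:2]=O)=[CH:5]/[CH:7]=[O:6]`

`C[C:3](=[O:9])/[CH:5]=[CH:7]\[O:6][C:2](=O)c1ccc(F)cc1>>C/[C:3]([O:9][C:2](=O)c1ccc(F)cc1)=[CH:5]/[CH:7]=[O:6]`

The two reactions drawn here belong to one class: read from left to right, each is a 1,5-shift of an acyl group between the two oxygens of an enol ester of a 1,3-dicarbonyl compound.

The same skeleton runs through the hydrogen member and the 4-fluorophenyl member: a methyl ketone, with carbonyl carbon C3 and carbonyl oxygen O9, joined through C5 to the enol carbon C7, whose oxygen O6 carries the acyl carbon C2. Each starting molecule is thus a ketone and an enol ester in one, with a chain of three carbons, C3, C5 and C7, between O9 and O6. The same bonds change in both reactions: O9-C2 forms and O6-C2 breaks, so the acyl group leaves O6 and ends up on O9. Along the chain, O9-C3 drops to a single bond, C3-C5 rises to a double bond, C5-C7 drops to a single bond and C7-O6 rises to a double bond.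

The one change from member to member is the group on C2. In the hydrogen member C2 bears a hydrogen, and the starting molecule is an enol formate. In the 4-fluorophenyl member C2 bears a benzene ring with fluorine para to C2. Either way, the group sits directly on the atom that gains one bond and loses another. The products are again enol esters: the acyl group sits on O9, C3 keeps its methyl group, and C7 with O6 is now an aldehyde.

Each structure is the one optimised at B3LYP-D3(BJ)/def2-SVP, whatever the level of its energy; a gap is called only where it is larger than 1.0 kcal/mol; the zero of both barriers is the reactant at its lowest located minimum; every barrier below is an electronic energy in the gas phase.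

For the hydrogen member the barrier at B3LYP/def2-SVP is 15.1 kcal/mol, for the 4-fluorophenyl member it is 21.5 kcal/mol: the two lie 6.4 kcal/mol apart, and the hydrogen member has the lower barrier.

At B3LYP-D3(BJ)/def2-SVP one finds a barrier of 14.5 kcal/mol for the hydrogen member and of 19.7 kcal/mol for the 4-fluorophenyl member; the hydrogen member's is the lower by 5.2 kcal/mol.

From B3LYP/def2-SVP to B3LYP-D3(BJ)/def2-SVP the hydrogen member's barrier moves by -0.6 kcal/mol and the 4-fluorophenyl member's by -1.8 kcal/mol: the gap (the 4-fluorophenyl member's barrier less the hydrogen member's) goes from +6.4 kcal/mol to +5.2 kcal/mol and so moves by 1.2 kcal/mol.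

Among 311 counted pairs that 235 reactions of the class form, a gap moves by 0.2 kcal/mol in the median where a barrier moves by 0.6 kcal/mol (sizes alone), and by 1.0 kcal/mol or less in eight pairs of ten; the order that is called at B3LYP/def2-SVP, in 179 pairs, stands at B3LYP-D3(BJ)/def2-SVP in 159, is turned round in none and is too close to call in 20; the count takes in this pair too.

With a further pair of the class in view, carry the gap over from B3LYP/def2-SVP to B3LYP-D3(BJ)/def2-SVP unchanged and allow 1.0 kcal/mol, which covers eight cases of ten; the barriers themselves move at least twice as far: 0.6 kcal/mol in the median against 0.2 kcal/mol; these numbers leave aside how near either level comes to the truth.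

Here the gap moves by 1.2 kcal/mol, which is beyond the allowance of 1.0 kcal/mol; the order of the two holds, with the hydrogen member the lower at B3LYP/def2-SVP as at B3LYP-D3(BJ)/def2-SVP.

How often such an estimate holds was counted on some computed cases of the class; for further cases it may hold less often.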